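`C/[CH:6]=[CH:5]/[CH2:4][CH2:7]/[CH:8]=[CH:3]/C(N)=O>>C[C@@H:6]([CH:5]=[CH2:4])[C@@H:3](C(N)=O)[CH:8]=[CH2:7]`

`CC(=O)O/[CH:3]=[CH:8]/[CH2:7][CH2:4]/[CH:5]=[CH:6]/C>>CC(=O)O[C@H:3]([C@@H:6](C)[CH:5]=[CH2:4])[CH:8]=[CH2:7]`

The pair shown is made of two reactions of a single class: from left to right as drawn, a Cope rearrangement each time.

One thing separates the two left-hand structures: the group on C3 is a carbamoyl group in the carbamoyl member and an acetoxy group in the acetoxy member. In the carbamoyl member it is bonded to C3 through its carbonyl carbon, in the acetoxy member through its single-bonded oxygen. On the left-hand side of each reaction stands an open chain with two carbon-carbon double bonds, C6-C5 and C8-C3, joined through the methylene carbons C4 and C7, with a methyl group on C6. On the right-hand side stands an open chain again, with a vinyl group on each end of the new C6-C3 bond: C5 and C4 make up one, C8 and C7 the other. In both reactions C6-C3 forms and C4-C7 breaks. C5-C4 and C7-C8 each rise to a double bond, while C6-C5 and C8-C3 each drop to a single bond. C3 is thus one of the atoms whose bonds change, and the changed group stands directly on it on both sides: on a carbon of a double bond at the left, on one end of the new C6-C3 bond at the right.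

For both members the reaction energy is taken between the reactant and the product, each at its lowest located minimum, right-hand side less left-hand side; structures are not part of the comparison: reactants and products are those optimised at B3LYP-D3(BJ)/def2-SVP for both levels; a difference of 1.0 kcal/mol or less is too close to call; above that, the lower reaction energy is the more negative or less positive one; only the level changes; the reaction energies stay electronic and in the gas phase.

For the reaction energy at B3LYP-D3(BJ)/def2-SVP the calculation returns 4.8 kcal/mol for the carbamoyl member and 2.9 kcal/mol for the acetoxy member: a difference of 1.9 kcal/mol, and the acetoxy member lies lower.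

At ωB97M-V/def2-TZVP, 3.6 kcal/mol is computed as the reaction energy of the carbamoyl member, 0.4 kcal/mol as that of the acetoxy member; the two differ by 3.2 kcal/mol, with the acetoxy member the lower.

The difference, the acetoxy member's reaction energy less the carbamoyl member's, is itself a reaction energy: that of a formal exchange, the acetoxy member's reaction run forwards and the carbamoyl member's run backwards.

From B3LYP-D3(BJ)/def2-SVP to ωB97M-V/def2-TZVP, -1.2 kcal/mol is the shift of the carbamoyl member's reaction energy and -2.5 kcal/mol that of the acetoxy member's: the difference goes from -1.9 kcal/mol to -3.2 kcal/mol, a change of 1.3 kcal/mol.

The count for this class covers 249 pairs built from 192 reactions: one reaction energy shifts by 1.7 kcal/mol and a pair's difference by 0.7 kcal/mol (median sizes); in eight pairs out of ten the difference changes by 1.3 kcal/mol at most; a lower member can be named at B3LYP-D3(BJ)/def2-SVP in 184 pairs: at ωB97M-V/def2-TZVP the same member is lower in 155, the other in none, and the call is too close in 29; this pair is part of that count.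

In the case of one more pair from this class, take the difference as it stands at B3LYP-D3(BJ)/def2-SVP and use that value at ωB97M-V/def2-TZVP: eight pairs out of ten stay within 1.3 kcal/mol; in 155 of the 184 ranked pairs the lower member stays the same; the 0.7 kcal/mol of a difference compares with 1.7 kcal/mol for a reaction energy on its own: at least double; the 1.3 kcal/mol reflects how the differences scatter, not how accurate either level is.

Held against that rule, this pair's difference changes by 1.3 kcal/mol, within the rule's 1.3 kcal/mol; at B3LYP-D3(BJ)/def2-SVP as at ωB97M-V/def2-TZVP, the lower reaction energy belongs to the acetoxy member.

How often such an estimate holds was counted on some computed cases of the class; for further cases it may hold less often.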